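What is the barrier of the step below, and how many different numbers can that term stand for? On the left of `C[S:6]C.N#Cc1ccc([CH2:5][F:9])cc1>>C[S+:6](C)[CH2:5]c1ccc(C#N)cc1.[F-:9]`, S6 carries two methyl groups, and C5 is a methylene carbon that carries F9 and a benzene ring with a cyano group in the para position. On the right, S6 bears three carbons and a formal positive charge, and F9 stands alone as fluoride with a formal negative charge. The drawing therefore starts from two neutral molecules and ends with two charged species. S6-C5 forms and C5-F9 breaks. The step drawn here, read from left to right, is a bimolecular alkylation of a sulfide by an alkyl halide to a sulfonium salt.

Several questions are open. How high is the saddle point above the separated molecules? What becomes of that figure when the kind of energy is exchanged, when the level is exchanged, and when the medium is exchanged? Where does the step end?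

Begin with the plain convention: what follows is electronic energy at ωB97M-V/def2-TZVP on geometries from B3LYP-D3(BJ)/ma-def2-SVP (with p functions on hydrogen) in a conductor-like polarizable continuum model of acetonitrile wherever nothing else is named, with each barrier counted from the separated molecules; the geometries were optimised in that medium too. For this step the calculation finds a 29.8 kcal/mol barrier in electronic energy above the separated molecules at ωB97M-V/def2-TZVP//B3LYP-D3(BJ)/ma-def2-SVP (with p functions on hydrogen) in a conductor-like polarizable continuum model of acetonitrile.

What happens to that figure once zero-point energy is included? The step then has a 29.4 kcal/mol barrier in electronic energy with zero-point energy above the separated molecules at ωB97M-V/def2-TZVP//B3LYP-D3(BJ)/ma-def2-SVP (with p functions on hydrogen) in a conductor-like polarizable continuum model of acetonitrile. The enthalpy of activation is the heat needed at constant pressure to take the starting molecules to the saddle point. For this saddle point the computed value is a 29.6 kcal/mol barrier in enthalpy above the separated molecules at ωB97M-V/def2-TZVP//B3LYP-D3(BJ)/ma-def2-SVP (with p functions on hydrogen) in a conductor-like polarizable continuum model of acetonitrile.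

What does free energy make of the same saddle point? The step has a 40.7 kcal/mol barrier in free energy (harmonic, 1 atm) above the separated molecules at ωB97M-V/def2-TZVP//B3LYP-D3(BJ)/ma-def2-SVP (with p functions on hydrogen) in a conductor-like polarizable continuum model of acetonitrile. And what does the treatment of the low modes do? The figure becomes a 41.4 kcal/mol barrier in free energy (low modes after Grimme, 1 atm) above the separated molecules at ωB97M-V/def2-TZVP//B3LYP-D3(BJ)/ma-def2-SVP (with p functions on hydrogen) in a conductor-like polarizable continuum model of acetonitrile. What about the standard state? The harmonic treatment now gives a 38.8 kcal/mol barrier in free energy (harmonic, 1 M) above the separated molecules at ωB97M-V/def2-TZVP//B3LYP-D3(BJ)/ma-def2-SVP (with p functions on hydrogen) in a conductor-like polarizable continuum model of acetonitrile. With the low modes treated as before, the step has a 39.5 kcal/mol barrier in free energy (low modes after Grimme, 1 M) above the separated molecules at ωB97M-V/def2-TZVP//B3LYP-D3(BJ)/ma-def2-SVP (with p functions on hydrogen) in a conductor-like polarizable continuum model of acetonitrile.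

What do other levels give on the same structures? On the geometries optimised at B3LYP-D3(BJ)/ma-def2-SVP (with p functions on hydrogen), the saddle point's and those of the minima on both sides, the barrier in electronic energy above the separated molecules in a conductor-like polarizable continuum model of acetonitrile comes to 19.4 kcal/mol at B3LYP-D3(BJ)/ma-def2-SVP (with p functions on hydrogen), 21.9 kcal/mol at B3LYP-D3(BJ)/def2-TZVP, 26.0 kcal/mol at PBE0-D3(BJ)/def2-TZVP and 29.8 kcal/mol at ωB97M-V/def2-TZVP.

And what does the medium do? Going from the gas phase to a conductor-like polarizable continuum model of dichloromethane at B3LYP-D3(BJ)/ma-def2-SVP (with p functions on hydrogen), both on the geometries optimised in a conductor-like polarizable continuum model of acetonitrile, in electronic energy, lowers the barrier, counted from the separated molecules, by 15.9 kcal/mol. In the same way, going from the gas phase to a conductor-like polarizable continuum model of acetonitrile at B3LYP-D3(BJ)/ma-def2-SVP (with p functions on hydrogen), both on the geometries optimised in a conductor-like polarizable continuum model of acetonitrile, in electronic energy, lowers the barrier, counted from the separated molecules, by 17.9 kcal/mol. Likewise, going from the gas phase to a conductor-like polarizable continuum model of water at B3LYP-D3(BJ)/ma-def2-SVP (with p functions on hydrogen), both on the geometries optimised in a conductor-like polarizable continuum model of acetonitrile, in electronic energy, lowers the barrier, counted from the separated molecules, by 18.3 kcal/mol.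

Where does the step lead? The step has a reaction energy in electronic energy between the minima at the two ends of the path at B3LYP-D3(BJ)/ma-def2-SVP (with p functions on hydrogen) in a conductor-like polarizable continuum model of acetonitrile that comes to 7.8 kcal/mol. The calculation also shows a reaction energy in electronic energy between the minima at the two ends of the path at ωB97M-V/def2-TZVP//B3LYP-D3(BJ)/ma-def2-SVP (with p functions on hydrogen) in a conductor-like polarizable continuum model of acetonitrile that comes to 12.3 kcal/mol.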